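`[H]/[N:3]=[C:1](\C)[CH2:2][C:7](N)=O`

In the reactant, C1 bears a methyl group and the methylene carbon C2, and a double bond joins it to the imine nitrogen N3, which carries one hydrogen. C2 in turn is bonded to C7, the carbonyl carbon of a primary amide, so C7 also bears an amino group and the carbonyl oxygen. The step as drawn is `[H]/[N:3]=[C:1](\C)[CH2:2][C:7](N)=O>>C[C:1]([NH:3][C:7](N)=O)=[CH2:2]`. Comparing the two sides, C7-N3 forms and C2-C7 breaks, so the carbamoyl group, with C7 at its centre, passes from carbon to nitrogen. C2-C1 rises to a double bond and C1-N3 drops to a single bond, which leaves a terminal methylene end at C2 and a nitrogen bonded to both C1 and C7. The methyl group on C1, the hydrogen on N3, and the amino group and carbonyl oxygen on C7 stay where they are drawn, so the change is confined to the four bonds among the reacting atoms. C7 keeps its amino group, so the carbonyl carbon ends up with a nitrogen on either side. The atoms N3, C1, C2 and C7 are the reacting atoms, and at the transition state they form a ring of four atoms.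

From these structures one would expect the nitrogen lone pair to reach across and attack C7. The forecaster reasoned that the imine nitrogen was a decent nucleophile. It judged the amide carbonyl to be a weak electrophile and the only one in reach. On that picture C7-N3 would change before C2-C7. The forecaster concluded that the new bond would be well advanced at the transition state before C2-C7 lengthened seriously. The breaking of C2-C7 should then be driven by the developing double bond between C1 and C2. The path should therefore run in two stages through a single transition state, with bond formation leading and cleavage following. The forecaster argued that the tight ring of four atoms would push the barrier up. It reasoned that C7 would also have to give up part of its amide character to accept the nitrogen. The forecaster expected a product somewhat more stable than the reactant, and that should put the transition state near the middle of the path.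

The level is B3LYP-D3(BJ)/def2-SVP in the gas phase and the energies are given in electronic energy, unless something else is named; a barrier is counted from the minimum at the reactant end of the path. Bond orders are Wiberg bond orders in the IAO basis. Where does the transition state lie? The transition state lies at 47% of the stretch of the path in which the bonds change. The atom to watch there is C7, which holds the two bonds in question: at 47% of the stretch of the path in which the bonds change the electronic energy at B3LYP-D3(BJ)/def2-SVP in the gas phase is 62.0 kcal/mol above the minimum at the reactant end of the path, with C7-N3 at 1.63 Å (bond order 0.67), C2-C7 at 1.97 Å (0.52). How high is this point of the path? The top of the climb comes out as a 62.0 kcal/mol barrier in electronic energy above the minimum at the reactant end of the path at B3LYP-D3(BJ)/def2-SVP in the gas phase. Beside it stands a 61.5 kcal/mol barrier in electronic energy above the minimum at the reactant end of the path at ωB97M-V/def2-TZVP//B3LYP-D3(BJ)/def2-SVP in the gas phase. The blind forecast of 42.0 kcal/mol for the barrier in electronic energy above the minimum at the reactant end of the path at B3LYP-D3(BJ)/def2-SVP in the gas phase lies 20.0 kcal/mol under the calculated value. Now the place of the saddle point on the path: the blind forecast that the transition state would be central holds: judged by how far the bond changes have come, the transition state is central.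

Do the two bonds change together or one after the other? Each bond has its own mark on the path: C7-N3 is half changed at 39% of the stretch of the path in which the bonds change, and C2-C7 is half changed at 49% of that stretch. At the transition state, C2-C7 is less advanced than C7-N3. The sequence itself: the blind forecast that C7-N3 would change before C2-C7 along the path has the numbers leaning in its favour: they put C7-N3 ahead, though not by enough on every measure for a firm call. The forecast that the path would run in two stages does not hold: the path has a single stage. And where do these two bonds stand once the stretch of bond change runs out? At 100% of the stretch of the path in which the bonds change the electronic energy at B3LYP-D3(BJ)/def2-SVP in the gas phase is 13.2 kcal/mol above the minimum at the reactant end of the path, with C7-N3 at 1.44 Å (bond order 0.97), C2-C7 at 2.60 Å (0.01). The point at 100% of that stretch is not the path's end: its energy stands 14.6 kcal/mol above the minimum at the product end of the path. The step has a reaction energy in electronic energy between the minima at the two ends of the path at B3LYP-D3(BJ)/def2-SVP in the gas phase that comes to -1.4 kcal/mol.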